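The reaction as drawn is `CC(=O)/[CH:7]=[N+:2](/C)[O-:1].CS(=O)(=O)/[CH:8]=[CH:9]/C>>CC(=O)[C@H:7]1[N:2](C)[O:1][C@H:8](S(C)(=O)=O)[C@H:9]1C`. On one partner, an acetyl group sits on C7, next to N2, which carries a methyl group and a formal positive charge and is bonded to O1, the site of the formal negative charge. On the other partner, a methylsulfonyl group sits on C8, and a methyl group sits on the neighbouring C9.

The step drawn here, read from left to right, is a 1,3-dipolar cycloaddition of a nitrone to an alkene.

Two bonds form, C7-C9 and O1-C8. C7-N2 drops to a single bond, and C9-C8 drops to a single bond in the same step. The product holds a five-membered ring made up of C7, N2, O1, C8 and C9. The saddle point discussed here is the endo one.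

How high is the barrier at this saddle point? And what becomes of that height as one kind of energy gives way to another, as the low modes are treated differently, and as the standard state changes?

What follows is electronic energy at ωB97M-V/def2-TZVP on geometries from B3LYP-D3(BJ)/def2-SVP in the gas phase, with each barrier counted from the separated molecules, wherever nothing else is named. On this footing, the calculation arrives at a barrier that comes to 12.0 kcal/mol in electronic energy above the separated molecules at ωB97M-V/def2-TZVP//B3LYP-D3(BJ)/def2-SVP in the gas phase.

Zero-point energy is the vibrational energy that a molecule retains even in its lowest vibrational state. With this term included, the saddle point carries a barrier that comes to 13.7 kcal/mol in electronic energy with zero-point energy above the separated molecules at ωB97M-V/def2-TZVP//B3LYP-D3(BJ)/def2-SVP in the gas phase.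

Enthalpy is the next kind of energy, and here the computed value is a barrier that comes to 12.9 kcal/mol in enthalpy above the separated molecules at ωB97M-V/def2-TZVP//B3LYP-D3(BJ)/def2-SVP in the gas phase. Going from electronic energy to enthalpy at B3LYP-D3(BJ)/def2-SVP in the gas phase moves the barrier, counted from the separated molecules, by 0.9 kcal/mol: the two values count as about the same.

Free energy comes next, with a barrier that comes to 28.0 kcal/mol in free energy (harmonic, 1 atm) above the separated molecules at ωB97M-V/def2-TZVP//B3LYP-D3(BJ)/def2-SVP in the gas phase. Going from electronic energy to free energy (harmonic, 1 atm) at B3LYP-D3(BJ)/def2-SVP in the gas phase raises the barrier, counted from the separated molecules, by 16.0 kcal/mol.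

The treatment of the low modes is the next setting to change, and it yields a barrier that comes to 28.4 kcal/mol in free energy (low modes after Grimme, 1 atm) above the separated molecules at ωB97M-V/def2-TZVP//B3LYP-D3(BJ)/def2-SVP in the gas phase.

The standard state remains. With the harmonic treatment, the change of standard state gives a barrier that comes to 26.1 kcal/mol in free energy (harmonic, 1 M) above the separated molecules at ωB97M-V/def2-TZVP//B3LYP-D3(BJ)/def2-SVP in the gas phase. With the low modes treated as before, the calculation places the saddle point at a barrier that comes to 26.5 kcal/mol in free energy (low modes after Grimme, 1 M) above the separated molecules at ωB97M-V/def2-TZVP//B3LYP-D3(BJ)/def2-SVP in the gas phase. Going from electronic energy to free energy (low modes after Grimme, 1 M) at B3LYP-D3(BJ)/def2-SVP in the gas phase raises the barrier, counted from the separated molecules, by 14.5 kcal/mol.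

There remains the question of where the step leads. The step shows a -16.0 kcal/mol reaction energy in electronic energy between the minima at the two ends of the path at B3LYP-D3(BJ)/def2-SVP in the gas phase. The same step shows a -22.5 kcal/mol reaction energy in electronic energy between the minima at the two ends of the path at ωB97M-V/def2-TZVP//B3LYP-D3(BJ)/def2-SVP in the gas phase.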